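The six-membered ring of `C[C@@H:2]1[CH:5]=[C:6](c2cccc(C#N)c2)[CH2:3][N:4]=[N:7]1` holds four carbons and two nitrogens. C2 carries a methyl group and is bonded to N7. C3 is a methylene carbon bonded to N4. C6 stands next to C3 and bears a phenyl ring with a cyano group at its meta position, while C5 links C6 to C2. The atoms N4 and N7 share a double bond, as do C5 and C6. The step as drawn is `C[C@@H:2]1[CH:5]=[C:6](c2cccc(C#N)c2)[CH2:3][N:4]=[N:7]1>>C/[CH:2]=[CH:5]\[C:6](c1cccc(C#N)c1)=[CH2:3].[N:4]#[N:7]`. As drawn, from left to right, this step is a retro-Diels-Alder loss of dinitrogen from a 3,6-dihydropyridazine to a diene. C2-N7 and C3-N4 break, and dinitrogen leaves. C2-C5 and C6-C3 each rise to a double bond, and C5-C6 drops to a single bond.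

From these structures alone, the forecaster reasoned that the two carbon-nitrogen bonds would break in one concerted motion. It expected the developing diene conjugation to stabilise the transition state. The aryl group on C6 should lower the barrier somewhat, and the methyl group on C2 should add a slight stabilisation to the forming double bond. The forecaster reasoned that stretching both carbon-nitrogen bonds would still cost energy. On the driving force, the forecaster reasoned that the strong triple bond of released dinitrogen should make the step strongly downhill. The conjugation of the diene with the aryl ring should add stability on the product side. The methyl group should cost a little from its cis place on the diene chain.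

How high, then, is the saddle point? What follows is electronic energy at ωB97M-V/def2-TZVP on geometries from B3LYP-D3(BJ)/def2-SVP in the gas phase wherever nothing else is named, with each barrier counted from the reactant at its lowest located minimum. For this step the calculation arrives at a barrier in electronic energy above the reactant at its lowest located minimum at ωB97M-V/def2-TZVP//B3LYP-D3(BJ)/def2-SVP in the gas phase that comes to 17.4 kcal/mol. The blind forecast of 31.0 kcal/mol for the barrier in electronic energy above the reactant at its lowest located minimum at ωB97M-V/def2-TZVP//B3LYP-D3(BJ)/def2-SVP in the gas phase lies 13.6 kcal/mol over the calculated value.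

The same saddle point can be quoted in other kinds of energy, starting from the bare electronic one. The first correction brings a barrier in electronic energy with zero-point energy above the reactant at its lowest located minimum at ωB97M-V/def2-TZVP//B3LYP-D3(BJ)/def2-SVP in the gas phase that comes to 15.7 kcal/mol. Next on the ladder comes a barrier in enthalpy above the reactant at its lowest located minimum at ωB97M-V/def2-TZVP//B3LYP-D3(BJ)/def2-SVP in the gas phase that comes to 15.9 kcal/mol. Beyond it stands a barrier in free energy (harmonic, 1 atm) above the reactant at its lowest located minimum at ωB97M-V/def2-TZVP//B3LYP-D3(BJ)/def2-SVP in the gas phase that comes to 15.5 kcal/mol. The treatment of low modes after Grimme gives each vibration an entropy between that of a harmonic oscillator and that of a free rotor, closer to the rotor the softer the vibration, while zero-point energy and enthalpy stay harmonic. That treatment gives a barrier in free energy (low modes after Grimme, 1 atm) above the reactant at its lowest located minimum at ωB97M-V/def2-TZVP//B3LYP-D3(BJ)/def2-SVP in the gas phase that comes to 15.5 kcal/mol. The standard state is the remaining variable, and the harmonic treatment has a barrier in free energy (harmonic, 1 M) above the reactant at its lowest located minimum at ωB97M-V/def2-TZVP//B3LYP-D3(BJ)/def2-SVP in the gas phase that comes to 15.5 kcal/mol. The same change under the treatment of soft modes gives a barrier in free energy (low modes after Grimme, 1 M) above the reactant at its lowest located minimum at ωB97M-V/def2-TZVP//B3LYP-D3(BJ)/def2-SVP in the gas phase that comes to 15.5 kcal/mol.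

Where the count starts is a further question. The minimum at the reactant end of the path is a starting point of its own. The same saddle point also carries a barrier in electronic energy above the minimum at the reactant end of the path at ωB97M-V/def2-TZVP//B3LYP-D3(BJ)/def2-SVP in the gas phase that comes to 16.0 kcal/mol.

The step leads to the diene and dinitrogen. The path has a -36.5 kcal/mol reaction energy in electronic energy between the minima at the two ends of the path at ωB97M-V/def2-TZVP//B3LYP-D3(BJ)/def2-SVP in the gas phase. It also carries a -31.7 kcal/mol reaction energy in electronic energy between the minima at the two ends of the path at B3LYP-D3(BJ)/def2-SVP in the gas phase. The products stand at a -33.6 kcal/mol reaction energy in electronic energy between the separate, relaxed molecules of the two sides at ωB97M-V/def2-TZVP//B3LYP-D3(BJ)/def2-SVP in the gas phase. The blind forecast of -42.0 kcal/mol for the reaction energy in electronic energy between the separate, relaxed molecules of the two sides at ωB97M-V/def2-TZVP//B3LYP-D3(BJ)/def2-SVP in the gas phase lies 8.4 kcal/mol under the calculated value.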